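Which bonds have to be made and broken in `Fc1ccc([C:1](=[CH2:2])/[CH:9]=[CH:4]\[CH3:6])cc1>>Fc1ccc(/[C:1]([CH3:2])=[CH:9]/[CH:4]=[CH2:6])cc1`?

As drawn, from left to right, this step is a [1,5]-sigmatropic hydrogen shift.

Which sigma bonds change? H6-C6 breaks and H6-C2 forms. H6 is the one atom that changes its partner, and every carbon skeleton bond stays in place.

Between which atoms does H6 travel? The reacting carbons form an open chain of five atoms: C2, C1, C9, C4 and C6. C2 and C6 are the two ends of that chain, and both bonds to H6 lie at those ends.

What sits on each of these carbons in the reactant? C2 is a methylene end, joined to C1 by a double bond. C1 bears the para-fluorophenyl group and is joined to C9 by a single bond. C9 and C4 each bear one hydrogen and share the second double bond, drawn cis, with C1 and C6 on the same side of it. C6 is a methyl group, holding H6 and two other hydrogens.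

What becomes of the double bonds? C1-C2 drops to a single bond and C4-C9 drops to a single bond, while C9-C1 rises to a double bond and C6-C4 rises to a double bond.

What is new in the product? C2 is now a methyl group that holds the former H6, and C6 is a methylene end. Across the new double bond at C1, C4 stands trans to the para-fluorophenyl group. The six-membered ring and its fluorine appear unchanged on both sides.

Barriers from the reactant at its lowest located minimum, in electronic energy, in the gas phase, on geometries optimised at B3LYP-D3(BJ)/def2-SVP.

The barrier of this step: 32.3 kcal/mol at B3LYP-D3(BJ)/def2-SVP; 33.8 kcal/mol at B3LYP-D3(BJ)/def2-TZVP; the move, +1.5 kcal/mol.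

The class's own record, 502 steps computed alike: a median move of +1.4 kcal/mol, eight of ten from +0.7 kcal/mol to +1.9 kcal/mol: this step lies inside that span.

A next step of this class computed alike: its barrier at B3LYP-D3(BJ)/def2-SVP plus the class's median, give or take 0.7 kcal/mol, is what to expect at B3LYP-D3(BJ)/def2-TZVP: it held in eight of ten or more of these steps.

Tried on this step: 33.7 kcal/mol expected, 33.8 kcal/mol found at B3LYP-D3(BJ)/def2-TZVP: off by 0.1 kcal/mol, inside the allowance.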